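`CO[C:7]1=[C:2](OC)[C@H:4](C(C)(C)C)[C:6]1=O`

Bonds to keep track of: C6-C4, C6-C7, C2-C4 and C7-C2, all in this reaction: `CO[C:7]1=[C:2](OC)[C@H:4](C(C)(C)C)[C:6]1=O>>CO[C:7](/[C:2](OC)=[CH:4]/C(C)(C)C)=[C:6]=O`. As drawn, from left to right, this step is an electrocyclic ring opening of a cyclobutenone to a vinylketene.

Note to self: read the reactant as drawn. It holds a four-membered ring, all carbon. Going round that ring, the atoms run C7, C2, C4, C6 and back to C7. C7 and C2 share the ring double bond, and each carries a methoxy group. C4 is the one stereocentre: it bears one hydrogen and a tert-butyl group, and its two ring bonds go to C2 and C6. C6 is the carbonyl carbon, with its oxygen doubly bonded and its two ring bonds going to C4 and C7.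

Now the bond changes, as drawn. C6-C4 breaks, and this is the one bond lost. No bond forms between atoms that start out unbonded. C6-C7 rises to a double bond. C2-C4 rises to a double bond. C7-C2 drops to a single bond. The two methoxy groups, the hydrogen and the tert-butyl group stay on their carbons, and the carbonyl oxygen stays on C6. Reactant and product are isomers, one molecule on each side of the arrow.

The product is open-chain. What is new is a ketene unit, with C7 doubly bonded to C6 and C6 doubly bonded to its oxygen, and an alkene at C2-C4. C4 now bears its hydrogen and tert-butyl group on a double-bonded carbon, so its stereocentre is gone. As drawn, C7 and the tert-butyl group stand trans across C2-C4.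

Counted from the reactant at its lowest located minimum; in this class one molecule passes through the saddle point; all at B3LYP-D3(BJ)/def2-SVP, geometries and harmonic frequencies too, as an ideal gas at 298.15 K and 1 atm. The Gibbs free energy of activation is the electronic barrier plus the changes in zero-point energy and thermal enthalpy, plus the entropy term, which is minus the temperature times the change in entropy. The barrier goes from 28.5 kcal/mol in electronic energy to 27.2 kcal/mol in free energy: by -1.3 kcal/mol. Four in five of 606 counted reactions of the class show a correction from -2.4 kcal/mol to -1.3 kcal/mol, median -1.8 kcal/mol; here it lies at the upper end of that range. Among these reactions a correction of -1.8 kcal/mol brought the electronic barrier to the one in free energy, within a margin of 0.6 kcal/mol, in at least four cases in five. What the median correction gives here, 26.7 kcal/mol, misses the computed 27.2 kcal/mol by 0.5 kcal/mol: inside the margin.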